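`Cc1ccc([C@@:3]2(C)[CH2:6][CH:9]=[N:2]2)cc1>>Cc1ccc(/[C:3](C)=[N:2]\[CH:9]=[CH2:6])cc1`

`C[C@@:3]1(C#N)[CH2:6][CH:9]=[N:2]1>>C/[C:3](C#N)=[N:2]/[CH:9]=[CH2:6]`

One class holds both reactions shown: taken from left to right as drawn, either one is a four-electron ring opening of a 1-azetine.

Both reactions share the same core on the left-hand side: a four-membered ring of C3, C6, C9 and N2. In that ring, C9 and N2 are joined by a double bond, C6 is a methylene carbon, and C3 carries a methyl group and one further group. The right-hand side of each reaction is an open chain with a methylene end at C6. The bond changes are the same in both. C6-C3 breaks, and that is the only bond drawn as lost outright, so the right-hand side has no four-membered ring. C6-C9 rises to a double bond. N2-C3 rises to a double bond. C9-N2 drops to a single bond. The one group that is changed is the further group on C3. In the 4-methylphenyl member it is the 4-methylphenyl group, joined to C3 through a ring carbon. In the cyano member it is the cyano group, joined to C3 through its carbon. On the left-hand side, this group sits on C3, an atom whose bonds change. On the right-hand side, it sits on that same atom, now the carbon end of the N2-C3 double bond.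

Structures are not part of the comparison: reactants and products are the gas-phase ones in both media; lower means further towards the negative; at 1.0 kcal/mol or less apart, two reaction energies are too close to call; a reaction energy is, for both members, the difference between the reactant and the product, each at its lowest located minimum, left-hand side subtracted from right-hand side; the reaction energies compared are electronic ones, from the single level B3LYP-D3(BJ)/def2-SVP. The 4-methylphenyl member has a reaction energy of -10.2 kcal/mol in the gas phase, the cyano member one of -12.2 kcal/mol; the cyano member's reaction energy is the lower of the two, by 2.0 kcal/mol. The 4-methylphenyl member's reaction energy in a conductor-like polarizable continuum model of toluene amounts to -10.1 kcal/mol, the cyano member's to -10.7 kcal/mol; with a difference of 0.6 kcal/mol no lower member is named. Run the cyano member's reaction forwards and the 4-methylphenyl member's backwards, on paper: the energy of that exchange is the cyano member's reaction energy less the 4-methylphenyl member's. On going from the gas phase to the conductor-like model of toluene the reaction energy of the 4-methylphenyl member shifts by +0.1 kcal/mol, the one of the cyano member by +1.5 kcal/mol; with its sign, the difference is -2.0 kcal/mol before and -0.6 kcal/mol after the change, 1.4 kcal/mol apart. In this class, where 313 pairs of 264 reactions are counted, by size, reaction energies shift by 0.5 kcal/mol in the median and differences change by 0.2 kcal/mol; eight in ten differences change by no more than 0.5 kcal/mol; 232 pairs can be ranked in the gas phase, and in the conductor-like model of toluene the ranking is unchanged in 225, reversed in none and lost, as too close, in 7; this pair is part of that count. On a further pair from this class, the difference in the conductor-like model of toluene can be put equal to the one in the gas phase, a rule that is off by 0.5 kcal/mol or less eight times out of ten; in 225 of the 232 ranked pairs the lower member stays the same; for a single reaction energy the median shift is 0.5 kcal/mol, two times the difference's 0.2 kcal/mol or more; what is measured is the change of medium, not the error of the continuum model. This pair: a change of 1.4 kcal/mol in the difference, outside the 0.5 kcal/mol that covers eight pairs in ten; the cyano member lies lower in the gas phase, while in the conductor-like model of toluene no lower member can be named.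

How often such an estimate holds was counted on some computed cases of the class; for further cases it may hold less often.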